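In `FC(F)(F)[C@H:4]([CH2:1][CH:6]=[CH2:7])[C:9](c1ccccc1)=[CH2:2]>>FC(F)(F)/[CH:4]=[C:9](\c1ccccc1)[CH2:2][CH2:7][CH:6]=[CH2:1]` one bond has to be made, C7-C2, and one has to be broken, C1-C4. C7 and C2 are the two terminal methylene carbons of the reactant, each the outer atom of a double bond. C1-C4 is the single bond in the middle of the carbon chain that connects them. Reading along that chain gives C7, C6, C1, C4, C9 and C2: six carbons in a row, with a double bond at each end and a single bond at the centre. This is the connectivity of a Cope rearrangement. The substituents stand on two neighbouring atoms of the chain: C4 carries a hydrogen and the trifluoromethyl group, and C9 carries the phenyl group. C1 is a methylene carbon and C6 bears one hydrogen.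

Making C7-C2 and breaking C1-C4 leaves four carbons with the wrong valence unless the double bonds move as well. Hence C7-C6 drops to a single bond, C9-C2 drops to a single bond, C6-C1 rises to a double bond and C4-C9 rises to a double bond. The product is an isomer of the reactant, with nothing gained and nothing lost. Its chain runs C1, C6, C7, C2, C9, C4: C1 is now the terminal methylene of an alkene, C7 and C2 are neighbouring methylene groups, and C9 and C4 form an internal alkene that bears the phenyl group at C9 and the trifluoromethyl group at C4. C4, a stereocentre in the reactant, is an alkene carbon with one hydrogen in the product.

In the calculation, the transition state between these two structures has the reacting atoms in a ring of six atoms, a chair. How high a barrier belongs to that chair?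

Energies are electronic, at B3LYP-D3(BJ)/def2-SVP; the barrier is counted from the minimum at the reactant end of the path; each number in a solvent rests on single points at the gas-phase geometries and is set against the gas phase; 0.5 kcal/mol or less counts as about the same. For this chair transition state the calculation finds a barrier of 32.3 kcal/mol in the gas phase. In the conductor-like model acetonitrile lowers the barrier by 0.3 kcal/mol and toluene lowers it by 0.2 kcal/mol: both count as about the same as in the gas phase. In SMD acetonitrile lowers the barrier by 0.8 kcal/mol and toluene lowers it by 0.6 kcal/mol. Which of the two continuum models is used, the conductor-like one or SMD, moves the barrier by no more than 0.5 kcal/mol for either solvent. The charges are IAO charges. The labelled atoms are the six carbons of the drawn chain, C7, C6, C1, C4, C9 and C2: C7-C2 forms, C1-C4 breaks, C7-C6 and C9-C2 drop to single bonds, and C6-C1 and C4-C9 rise to double bonds. Signs aside, the labelled atoms bear about as much charge at the transition state as at the reactant end of the path. Take 100 steps computed alike whose labelled atoms bear about as much charge, signs aside, at the transition state: acetonitrile in the conductor-like model lowers the barrier in 51 of them, leaves it about the same in 33 and raises it in 16; this step is among the 33 with about the same barrier; in SMD acetonitrile lowers this step's barrier.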